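`Clc1ccccc1/[CH:8]=[S+:6]/[O-:7]` carries an ortho-chlorinated phenyl ring on C8, and C8 also bears one hydrogen. C8 is doubly bonded to S6, and S6 holds O7, drawn with a negative formal charge against a positive one on S6. `FC(F)(F)[C:3]#[CH:5]` is a terminal alkyne: C3 bears the trifluoromethyl group and C5 bears one hydrogen.

Which atoms can join? C8 and O7 are the two ends of the first molecule, and either alkyne carbon can take either end. One pairing joins C8 to C3 and O7 to C5: `Clc1ccccc1/[CH:8]=[S+:6]/[O-:7].FC(F)(F)[C:3]#[CH:5]>>FC(F)(F)[C:3]1=[CH:5][O:7][S:6][C@@H:8]1c1ccccc1Cl`. This is the substituted carbon at carbon path, and its two new bonds are C8-C3 and O7-C5. The other pairing joins C8 to C5 and O7 to C3: `Clc1ccccc1/[CH:8]=[S+:6]/[O-:7].FC(F)(F)[C:3]#[CH:5]>>FC(F)(F)[C:3]1=[CH:5][C@H:8](c2ccccc2Cl)[S:6][O:7]1`. This is the substituted carbon at oxygen path, and its two new bonds are C8-C5 and O7-C3. Each product is a ring of five atoms holding sulfur, oxygen and three carbons. In both, C8-S6 drops to a single bond and C3-C5 drops to a double bond.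

Which pairing should come with the lower barrier? The forecaster pictured the filled orbital of the chlorophenyl molecule meeting the empty orbital of the alkyne. It reasoned that the largest filled-orbital coefficient would sit on C8 and that the largest empty-orbital coefficient would sit on C5. The forecaster argued that this match would join C8 to C5 and leave O7 to close onto C3. It thought that the other pairing would force the trifluoromethyl group and the aryl ring onto neighbouring ring atoms. The forecaster judged that the ortho chlorine would add to this effect. The forecaster expected that the substituted carbon at oxygen path would have the lower barrier.

The level is ωB97M-V/def2-TZVP//B3LYP-D3(BJ)/def2-SVP in the gas phase and the energies are given in electronic energy, unless something else is named; a barrier is counted from the separated molecules. On the two barriers, the blind forecast that the substituted carbon at oxygen path would have the lower barrier does not hold: the barrier in electronic energy above the separated molecules at ωB97M-V/def2-TZVP//B3LYP-D3(BJ)/def2-SVP in the gas phase on the substituted carbon at oxygen path, 16.4 kcal/mol, and that on the substituted carbon at carbon path, 16.2 kcal/mol, are about the same.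

How far have the new bonds come at each saddle point? Both transition states hold the reacting atoms in a ring of five. Bond orders are Wiberg bond orders in the IAO basis and charges are IAO charges, at B3LYP-D3(BJ)/def2-SVP. C8-C3 has covered 26% of the way to its product bond order at the transition state of the substituted carbon at carbon path, and O7-C5 has covered 33% of the way to its product bond order. Turning to the other pairing, C8-C5 has covered 31% of the way to its product bond order at the transition state of the substituted carbon at oxygen path, and O7-C3 has covered 27% of the way to its product bond order. The transition state is early in both paths.

How far apart do the two barriers stand? In the calculation, the barrier in electronic energy above the separated molecules at ωB97M-V/def2-TZVP//B3LYP-D3(BJ)/def2-SVP in the gas phase of the substituted carbon at carbon path and that of the substituted carbon at oxygen path lie 0.2 kcal/mol apart, which counts as about the same. The substituted carbon at carbon path and the substituted carbon at oxygen path lie too close to name a winner.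

Where does the charge sit on the two alkyne carbons? The pairing of C8 with C3 shows a charge of -0.18 e on C3 at the transition state of the substituted carbon at carbon path and a charge of -0.05 e on C5. The pairing of C8 with C5 shows a charge of -0.20 e on C5 at the transition state of the substituted carbon at oxygen path and a charge of -0.02 e on C3. The two ends of the first molecule come next: the two paths are about the same in the charge on C8 and the charge on O7, all at the transition state.

What do the two products come to? Computed for the finished rings, the reaction energy in electronic energy between the separate, relaxed molecules of the two sides at ωB97M-V/def2-TZVP//B3LYP-D3(BJ)/def2-SVP in the gas phase on the substituted carbon at oxygen path, -57.8 kcal/mol, is higher than that on the substituted carbon at carbon path, -60.3 kcal/mol. The calculation also holds a second pair of barriers: the barrier in electronic energy above the separated molecules at B3LYP-D3(BJ)/def2-SVP in the gas phase on the substituted carbon at carbon path, 5.9 kcal/mol, is lower than that on the substituted carbon at oxygen path, 7.9 kcal/mol.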